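The forecaster could see the structures, the bonds that change and the question put to it. It could see no computed number: no energy, no length, no bond order.

The reaction as drawn is `CC/[N:3]=[C:4](\C)[O:6][C:5](=O)c1ccc([N+](=O)[O-])cc1>>CC[N:3]([C:4](C)=[O:6])[C:5](=O)c1ccc([N+](=O)[O-])cc1`.

The step drawn here, read from left to right, is a Mumm rearrangement.

What can be read from the drawing alone? In the reactant, N3 carries the ethyl group and a double bond to C4. C4 carries a methyl group and O6, and O6 is joined to C5, a carbonyl carbon that bears the para-nitrophenyl group. In the product, N3 carries the ethyl group, C4 and C5, while C4 and O6 make up the carbonyl of an acetyl group. So N3-C5 forms and O6-C5 breaks. C4-O6 rises to a double bond and C4-N3 drops to a single bond.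

How high should the barrier be? The forecaster reasoned that N3 would attack C5 as O6 departs, all within one cyclic transition state through N3, C4, O6 and C5. It reasoned that this cyclic arrangement would cost a good deal of energy. It also reasoned that the para-nitrophenyl group would make C5 easier to attack and so lower the barrier. The forecaster weighed these two effects and arrived at a single figure.

What lengths should the two changing bonds have? The forecaster reasoned that the compressed ring would keep the forming bond rather long. It expected the breaking bond to be stretched beyond a normal ester bond and yet to remain unsevered.

Where on the path should the transition state lie? The forecaster reasoned that the forming and breaking bonds would be coupled through the pi system between them. It concluded that the transition state would be central and would lie roughly midway between reactant and product.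

Now to the calculation, and to the barrier. Energies are given in electronic energy at ωB97M-V/def2-TZVP//B3LYP-D3(BJ)/def2-SVP in the gas phase and a barrier is counted from the reactant at its lowest located minimum, unless something else is named. The climb from the reactant comes out as a 20.5 kcal/mol barrier in electronic energy above the reactant at its lowest located minimum at ωB97M-V/def2-TZVP//B3LYP-D3(BJ)/def2-SVP in the gas phase. The blind forecast of 28.0 kcal/mol for the barrier in electronic energy above the reactant at its lowest located minimum at ωB97M-V/def2-TZVP//B3LYP-D3(BJ)/def2-SVP in the gas phase proved 7.5 kcal/mol too high.

And the energy of the whole step? Across it the calculation has a reaction energy that comes to -13.3 kcal/mol in electronic energy between the reactant and the product, each at its lowest located minimum at ωB97M-V/def2-TZVP//B3LYP-D3(BJ)/def2-SVP in the gas phase.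

What do the two changing bonds measure? The new bond has N3-C5 measuring 1.41 Å at the product end of the path, and the saddle point holds N3-C5 measuring 1.83 Å at the transition state. The forecast of 1.85 Å for N3-C5 proved 0.02 Å too long, which counts as a hit.

Next comes the bond that breaks. For O6-C5 the optimised structures have O6-C5 measuring 1.39 Å at the reactant end of the path and then O6-C5 measuring 1.71 Å at the transition state. The forecast of 1.75 Å for O6-C5 proved 0.04 Å too long, which counts as a hit.

That leaves the place of the saddle point on the path. The bond orders are of Wiberg's kind, in the IAO basis and the charges are IAO charges, at B3LYP-D3(BJ)/def2-SVP. The two bonds that change as drawn appear as N3-C5 with a bond order of 0.47 at the transition state and O6-C5 with a bond order of 0.53. The pair at C4 shows C4-O6 with a bond order of 1.26 and C4-N3 with a bond order of 1.57. N3-C5 stands at 43% of its change in bond order, and O6-C5 stands at 45% of its change in bond order. On average the two forming and breaking bonds stand at 44% of their change in bond order. At the transition state, O6-C5 and N3-C5 are about equally far along, and the structure carries a synchronicity of 0.98 at the transition state. The blind forecast that the transition state would be central holds: this is a central transition state.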